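Two rival paths leave from one and the same structure, the chlorocarbene `[Cl:4][C:1][CH2:2]c1ccc(Br)cc1`. Its divalent carbon C1 carries the chlorine, and its neighbour C2 carries two hydrogens and a benzene ring with bromine in the para position. On both paths one of those hydrogens, H2, moves from C2 to C1; with labels, the reaction is written `Brc1ccc([CH2:2][C:1][Cl:4])cc1>>Brc1ccc(/[CH:2]=[CH:1]\[Cl:4])cc1` for one path and `Cl[C:1][CH2:2]c1ccc(Br)cc1>>Cl/[CH:1]=[CH:2]/c1ccc(Br)cc1` for the other. In the same step, H2-C1 forms, H2-C2 breaks and C2-C1 rises to a double bond. C1 starts with two neighbours, the chlorine and C2, and ends with three; C2 starts with four neighbours and ends with three. The chlorine stays on C1, the ring stays on C2, and each of these two carbons ends up with one hydrogen. The bonds drawn are the same on the two paths, which differ by name alone, through the arrangement across the new double bond. The Z-alkene path ends in `Cl/C=C\c1ccc(Br)cc1`, with chlorine and ring cis; the E-alkene path ends in `Cl/C=C/c1ccc(Br)cc1`, with chlorine and ring trans.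

Several questions stay open. How far has H2 travelled at each transition state? How high is each barrier above the common reactant? Where, at the two saddle points, do the charges differ? And how do the two alkenes compare in energy?

By bond order is meant the Wiberg bond order in the IAO basis, by charge the IAO charge, at B3LYP-D3(BJ)/def2-SVP. Along the path to the cis product, the optimised structure places the migrating hydrogen with 1.40 Å for H2-C1 and 1.26 Å for H2-C2 at the Z-alkene transition state. On the trans side, the saddle point has 1.35 Å for H2-C1 and 1.29 Å for H2-C2 at the E-alkene transition state.

The heights of the two barriers come next, and for these the level is ωB97M-V/def2-TZVP//B3LYP-D3(BJ)/def2-SVP in the gas phase and the energies are given in electronic energy, unless something else is named; a barrier is counted from the reactant at its lowest located minimum. Going from the E-alkene path to the Z-alkene path raises the barrier in electronic energy above the reactant at its lowest located minimum at ωB97M-V/def2-TZVP//B3LYP-D3(BJ)/def2-SVP in the gas phase by 2.2 kcal/mol, from 8.1 kcal/mol to 10.3 kcal/mol. On this comparison of the two barriers, the E-alkene path is favoured over the Z-alkene path, of the paths computed.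

What sets the two saddle points apart? The bond forming to the receiving carbon is the place to start: H2-C1 at the Z-alkene transition state, 1.40 Å, is longer than that bond at the E-alkene transition state, 1.35 Å. Elsewhere at these structures, the two paths are about the same in the H2-C2 distance and the charge on H2, all at the transition state. As for the position of each saddle point along its path, the Z-alkene transition state is early, and the E-alkene transition state is central.

The charges on the two carbons are the next thing to set side by side. At the carbon that gives up the hydrogen, the charge on C2 at the Z-alkene transition state, -0.16 e, is more negative than that at the E-alkene transition state, -0.12 e. At the carbon that receives it, the charge on C1 at the Z-alkene transition state, -0.26 e, is more positive than that at the E-alkene transition state, -0.29 e.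

And the two alkenes themselves? The reaction energy in electronic energy between the separate, relaxed molecules of the two sides at ωB97M-V/def2-TZVP//B3LYP-D3(BJ)/def2-SVP in the gas phase on the E-alkene path, -60.0 kcal/mol, and that on the Z-alkene path, -59.2 kcal/mol, are about the same.

What does the method used for the geometries give for the same two barriers? The barrier in electronic energy above the reactant at its lowest located minimum at B3LYP-D3(BJ)/def2-SVP in the gas phase on the Z-alkene path, 9.6 kcal/mol, is higher than that on the E-alkene path, 8.5 kcal/mol.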